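What barrier belongs to the step `[c:4]1(c([C@@H]2SCC(=O)N2NC(=O)c2cc(n[nH]2)-c2ccc(Cl)cc2)cc[cH:1][cH:9]1)[N+](=O)[O-].[CH3:7]>>[C@H]1(C2[C:4]([C@@H:9]([CH3:7])[CH:1]=CC=2)[N+](=O)[O-])N(NC(c2cc(-c3ccc(Cl)cc3)n[nH]2)=O)C(=O)CS1`, and how long is C9-C7 at its transition state? The forecaster could see the structures and the bonds that change; it could see no number of the calculation. As drawn, the step is an addition of a small carbon radical to a ring carbon of a six-membered aromatic ring. In the reactant, C4 carries the nitro group, C9 is its neighbouring ring carbon with one hydrogen, and C1 is the ring carbon on the other side of C9.

The forecaster reasoned that the new bond should make C9 tetrahedral and give a radical with its spin spread over the remaining ring carbons. It reasoned that the nitro group should delocalise the spin on C4 onto its oxygens. The forecaster judged C9 to be one of the better positions for attack. The forecaster thought the methyl radical fairly nucleophilic, and it expected the electron-poor ring to attract that radical through a polar contribution. Both effects should bring the enthalpic barrier below that of plain benzene. The free energy barrier should carry a large entropic penalty on top, because the methyl radical should lose much of its translational and rotational freedom. The forecaster inferred its barrier from the sum of these contributions.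

It reasoned that a strong new carbon-carbon sigma bond should make the step clearly exothermic in enthalpy, and it expected an early transition state with a long C9-C7. The forecaster argued that the activated ring should push that length slightly beyond what methyl additions to arenes usually show.

On the energies, gas-phase free energy (low modes after Grimme, 1 atm and 298 K) is meant, counted from the separated molecules. The neural network potential OrbMol v2 supplied energies and geometries. The computation finds a barrier of 19.2 kcal/mol, and the blind guess of 14.8 kcal/mol for the barrier was 4.4 kcal/mol too low. This step carries a -2.6 kcal/mol reaction energy between the isolated, relaxed molecules of both sides. The barrier belongs to a single initial conformer.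

Now the bonds at C9. In the drawn product C9-C7 is a new bond, and C9-C4 and C1-C9 drop to single bonds. The reactant shows a C9-C4 length of 1.38 Å at the reactant end and C1-C9 measuring 1.39 Å at the path's reactant end. The product shows C9-C4 of length 1.50 Å at the product end of the path and C1-C9 measuring 1.49 Å at the product end of the path, beside C9-C7 of length 1.55 Å at the product end. The computed transition state has a C9-C4 length of 1.41 Å at the saddle and C1-C9 measuring 1.41 Å at the transition state. This saddle point also has C9-C7 measuring 2.22 Å in the transition state, and the guess of 2.30 Å for C9-C7 proved 0.08 Å too long. The potential imitates ωB97M-V in def2-TZVPD. The energy of the separated reactants was raised by four tenths of a kcal/mol, a correction fitted to DFT on similar steps.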